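What happens to the ring in this molecule when it opens, and what does that cost?

Begin with the bonds, read off the drawing: `CC(=O)OCc1ccc([N:3]2[CH2:1][C:8]2(C#N)C#N)cc1>>CC(=O)OCc1ccc([N+:3](=[CH2:1])[C-:8](C#N)C#N)cc1`. C8-C1 breaks, and no new bond forms. N3-C1 stays in place and rises to a double bond. The step drawn here, read from left to right, is a ring opening of an aziridine to an azomethine ylide.

Now look at the atoms involved. The ring holds N3, C1 and C8. C8 bears two cyano groups, C1 is a methylene end, and N3 bears a benzene ring that also carries an acetoxymethyl group. In the product, N3 has a formal positive charge and C8 a formal negative one.

One convention comes before the questions: bond orders are Wiberg bond orders in the IAO basis and charges are IAO charges, at B3LYP-D3(BJ)/def2-SVP. So, how far has C8-C1 stretched at the saddle point, how much of its bond order has gone, and what has N3-C1 picked up there? Does C8 take on electrons as the ring opens?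

Take the distance. The reactant has a C8-C1 distance of 1.52 Å at the reactant end of the path, and the optimised saddle point has a C8-C1 distance of 2.01 Å at the transition state. For the bond orders, the calculation finds C8-C1 with a bond order of 0.51 and N3-C1 with a bond order of 1.23. Measured along the way to the product, C8-C1 has covered 58% of the way to its product bond order.

Where does that place the saddle point between the two ends? The saddle point is central, and along the path the bonds change in one stage.

Turning to the electrons, look at C8 and its old partner. C8 has a charge of 0.05 e on C8 at the reactant end of the path and then a charge of -0.04 e on C8 at the transition state. Its neighbour C1 has a charge of -0.12 e on C1 at the reactant end of the path and then a charge of -0.10 e on C1 at the transition state.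

Now for the cost of reaching that point. Unless something else is named, an energy here is an electronic energy at ωB97M-V/def2-TZVP on geometries from B3LYP-D3(BJ)/def2-SVP in the gas phase, and a barrier is counted from the reactant at its lowest located minimum. The ring opening has to pass a 32.5 kcal/mol barrier in electronic energy above the reactant at its lowest located minimum at ωB97M-V/def2-TZVP//B3LYP-D3(BJ)/def2-SVP in the gas phase.

And where does the step end? On the product side, the calculation arrives at a reaction energy in electronic energy between the separate, relaxed molecules of the two sides at ωB97M-V/def2-TZVP//B3LYP-D3(BJ)/def2-SVP in the gas phase that comes to 6.6 kcal/mol.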